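`CC[B:5](CC)[CH2:3]/[CH:8]=[CH:1]/OC(F)(F)F>>CC[B:5](CC)[C@@H:1](OC(F)(F)F)[CH:8]=[CH2:3]`

`CC[B:5](CC)[CH2:3]/[CH:8]=[CH:1]/Br>>CC[B:5](CC)[C@@H:1](Br)[CH:8]=[CH2:3]`

Taken from left to right as drawn, the one reaction is a 1,3-borotropic shift of an allylboron compound and so is the other.

The trifluoromethoxy member and the bromo member share one frame: a boron atom, B5, with two ethyl groups on it, and a three-carbon chain C3, C8, C1. In each of them the left-hand side has B5 on the methylene end C3 and a double bond between C8 and C1. The right-hand side has B5 on C1 and a double bond between C3 and C8. The changes in bonding are the same for both. B5-C1 is the new bond. B5-C3 is lost. C3-C8 rises to a double bond. C8-C1 drops to a single bond. One group is changed from one member to the other: the trifluoromethoxy member has a trifluoromethoxy group, joined through its oxygen, where the bromo member has a bromine atom. On both sides of both reactions that group stands on C1, one of the atoms whose bonds change. On the left-hand side C1 is an alkene carbon bearing the group and a hydrogen. On the right-hand side the same carbon bears the group, a hydrogen, B5 and C8, and is drawn as a stereocentre.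

The reaction energies compared come from the single level B3LYP-D3(BJ)/def2-SVP, for the gas phase; right-hand side less left-hand side, taken between the reactant and the product, each at its lowest located minimum: that is either member's reaction energy; neither kind of energy has structures of its own: structures and harmonic frequencies are those of B3LYP-D3(BJ)/def2-SVP; lower means further towards the negative; at 1.0 kcal/mol or less apart, two reaction energies are too close to call; the conditions behind a free energy are an ideal gas at 1 atm for each molecule, and 298.15 K. In electronic energy the trifluoromethoxy member shows a reaction energy of 0.5 kcal/mol, the bromo member one of -4.1 kcal/mol, so that the bromo member lies 4.6 kcal/mol lower. For the reaction energy in free energy the calculation returns 0.4 kcal/mol for the trifluoromethoxy member and -1.9 kcal/mol for the bromo member: the bromo member is lower in reaction energy by 2.3 kcal/mol. Subtracting the trifluoromethoxy member's reaction energy from the bromo member's gives the energy of a formal exchange: the bromo member's reaction forwards, the trifluoromethoxy member's backwards. Between electronic energy and free energy the shifts in reaction energy are -0.1 kcal/mol for the trifluoromethoxy member, +2.2 kcal/mol for the bromo member; the difference reads -4.6 kcal/mol in electronic energy and -2.3 kcal/mol in free energy and so changes by 2.3 kcal/mol. In this class, where 88 pairs of 89 reactions are counted, the median sizes are 0.7 kcal/mol for the shift of a reaction energy and 1.5 kcal/mol for the change of a difference; in eight pairs out of ten the change stays at 2.0 kcal/mol or less; of 69 pairs with a lower member in electronic energy, that member is still the lower in free energy in 63, the other one in none, and the call is too close in 6; this pair was itself counted. For a pair of the class that was not counted, carry the difference in electronic energy over unchanged; eight times out of ten the difference in free energy lies within 2.0 kcal/mol of that; in 63 of the 69 ranked pairs the lower member stays the same; single reaction energies are shifted no more than differences in this class: 0.7 kcal/mol against 1.5 kcal/mol in the median; what is measured is the change of the kind of energy, not the error of the harmonic treatment. In this pair the difference changes by 2.3 kcal/mol, outside the rule's 2.0 kcal/mol; the bromo member stays the lower member, in electronic energy and in free energy.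

How often such an estimate holds was counted on some computed cases of the class; for further cases it may hold less often.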